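The forecaster pictured `C[N:9](N)[CH2:5][C:8](C)(C)[NH:1]C>>C[N:9](N)[C:8](C)(C)[CH2:5][NH:1]C` as an exchange of two nitrogen substituents across a single carbon-carbon bond. In the reactant, N1 carries a methyl group and a hydrogen and is attached to C8, which also bears two methyl groups. N9 carries a methyl group and an amino group and is attached to the methylene carbon C5. C5 and C8 stay bonded to each other on both sides of the arrow. In the product the two nitrogens have traded places: N9 is attached to C8 and N1 to C5. The nitrogen-nitrogen bond and all the methyl groups stay untouched. The bonds C8-N1 and C5-N9 break, C8-N9 and C5-N1 form, and the reacting atoms make a ring of four atoms at the transition state. Every bond that changes joins carbon to nitrogen, so both sides of the arrow hold the same count of each kind of bond.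

The forecaster reasoned that all four bonds would change in one motion around this ring. It pictured both nitrogens bridging the carbon-carbon bond at the saddle and each partly bonded to both carbons. The forecaster argued that no ionic or radical leaving group would stabilise the cleaving bonds. It expected the bridging geometry to force poor orbital overlap at electron-deficient carbons. From these two points the forecaster inferred its figure for the barrier. The forecaster reasoned that the two methyl groups on C8 would loosen the bonds of that carbon. It expected the breaking C8-N1 bond to stretch further than the forming C8-N9 bond at the saddle. The forecaster argued that lone pairs on both migrating nitrogens would give some bridging stabilisation and keep the partial bonds short. The forecaster guessed a value for each of the two bonds at C8. The forecaster judged that neither placement of the two nitrogens would be strongly preferred. It concluded that a balanced and symmetric double migration should put the transition state near the middle of the path.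

Three questions now stand open: how high the saddle lies, how long the partial bonds are, and where the saddle sits on the path. For the energies that come next, the level is M06-2X/def2-TZVP//B3LYP-D3(BJ)/def2-SVP in the gas phase and the energies are given in electronic energy, unless something else is named; a barrier is counted from the minimum at the reactant end of the path. The structure that connects the two minima is a saddle point with a single imaginary frequency of 467i cm-1. In the calculation, with the saddle point and the minima on both sides kept as optimised at B3LYP-D3(BJ)/def2-SVP, the barrier in electronic energy above the minimum at the reactant end of the path in the gas phase comes to 94.7 kcal/mol at B3LYP-D3(BJ)/def2-SVP, 94.3 kcal/mol at ωB97M-V/def2-TZVP and 93.9 kcal/mol at M06-2X/def2-TZVP. The blind forecast of 60.0 kcal/mol for the barrier in electronic energy above the minimum at the reactant end of the path at M06-2X/def2-TZVP//B3LYP-D3(BJ)/def2-SVP in the gas phase came out 33.9 kcal/mol too low. The same path carries a 0.4 kcal/mol reaction energy in electronic energy between the minima at the two ends of the path at M06-2X/def2-TZVP//B3LYP-D3(BJ)/def2-SVP in the gas phase.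

The geometry starts from the two bonds that must break. The optimised reactant has C8-N1 measuring 1.48 Å at the reactant end of the path and C5-N9 measuring 1.46 Å. The other end of the path has C8-N9 measuring 1.48 Å at the product end of the path and C5-N1 measuring 1.46 Å. The new bond on the carbon with the two methyl groups is the next question. The computed geometry has C8-N9 measuring 2.51 Å at the transition state. The forecast of 2.02 Å for C8-N9 came out 0.49 Å too short. The old bond on that carbon comes next, and the saddle point has C8-N1 measuring 1.68 Å. The forecast of 2.10 Å for C8-N1 came out 0.42 Å too long. On the methylene carbon, the same structure has C5-N1 measuring 1.55 Å and C5-N9 measuring 2.42 Å.

Next comes the electronic description of this structure. Charges are IAO charges and bond orders are Wiberg bond orders in the IAO basis, at B3LYP-D3(BJ)/def2-SVP. Around C8 the saddle point has C8-N1 with a bond order of 0.66 at the transition state and C8-N9 with a bond order of 0.09. Around C5 it has C5-N1 with a bond order of 0.80 and C5-N9 with a bond order of 0.10. For the two nitrogens, the optimised structures give N9 with a charge of -0.16 e at the reactant end of the path and N1 with a charge of -0.41 e. At the saddle point the same two atoms have N9 with a charge of -0.57 e at the transition state and N1 with a charge of -0.22 e. The imaginary mode divides its stretching among the four bonds. Of the stretching of the four forming and breaking bonds in the imaginary mode, C8-N1 makes up 51%. Of the stretching of the four forming and breaking bonds in the imaginary mode, C8-N9 makes up 30%. Along the path the bonds change in one stage. Along the path C8-N1 lags behind C5-N9. The last measure is how far each bond has come. C8-N9 stands at 8% of its change in bond order at the transition state, while C8-N1 stands at 34% of its change in bond order. C5-N1 stands at 78% of its change in bond order, while C5-N9 stands at 91% of its change in bond order. On average the four forming and breaking bonds stand at 53% of their change in bond order. For the place of the saddle on the path, the blind forecast that the transition state would be central holds: the transition state is central.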